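In `C1COC([CH:1]=[O+:2][BH3-:6])O1>>C1COC([CH2:1][O:2][BH2:6])O1`, C1 carries one hydrogen and a ring carbon, and O2 carries B6 with its three hydrogens, H6 among them. That ring carbon stands between the two oxygens of a five-membered ring closed by two methylene groups. The step drawn here, read from left to right, is a hydride shift from boron to carbon in the Lewis adduct of a borane and a carbonyl compound. The reactant, `[BH3-:6][O+:2]=[CH:1]C1OCCO1`, is an aldehyde held through O2 to borane: C1 and O2 share a double bond, O2 bears a formal plus charge and B6 a formal minus charge. The product, `[BH2:6][O:2][CH2:1]C1OCCO1`, has no formal charges: O2 stands between C1 and B6, C1 is a methylene carbon bearing the former H6, and B6 has three neighbours, O2 and two hydrogens. H6 passes from B6 to C1: H6-C1 is the new bond, B6-H6 is lost, and C1-O2 drops to a single bond. Reaction energies are differences between the reactant and the product, each at its lowest located minimum; one set of geometries, optimised at B3LYP-D3(BJ)/def2-SVP, serves both levels; the energies are electronic, in the gas phase. This step's reaction energy reads -44.8 kcal/mol at B3LYP-D3(BJ)/def2-SVP and -42.6 kcal/mol at B3LYP-D3(BJ)/def2-TZVP, a shift of +2.2 kcal/mol. Within the class, over 253 counted steps, shifts run from +0.3 kcal/mol to +1.5 kcal/mol in eight cases of ten, with a median of +1.1 kcal/mol; among those counted, this step lies over that span. With a further step of this class in hand, add 1.1 kcal/mol to the value at B3LYP-D3(BJ)/def2-SVP, and the result estimates that step's reaction energy at B3LYP-D3(BJ)/def2-TZVP, give or take 0.8 kcal/mol, as far as that span reaches from the median; such a margin covers the move from one level to the other and says nothing of the error left at the second. This step by the rule: -44.8 kcal/mol plus 1.1 kcal/mol comes to -43.7 kcal/mol, against -42.6 kcal/mol at B3LYP-D3(BJ)/def2-TZVP; the difference, 1.1 kcal/mol, is outside the margin.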